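`C[C:10](=O)[NH:9]N[CH:4]=[O:12]` goes up on the left of the board, `[H]/N=[C:2](\[N:3]=[CH:7]\C(C)O)[CH3:13]` on the right. What happens to the left-hand molecule we call the first reaction, what happens to the right-hand one the second reaction.

We read the left-hand molecule from its methyl end. The methyl group sits on the carbonyl carbon C10, and C10 is bonded to the nitrogen N9, which carries one hydrogen. N9 is bonded to another nitrogen, unlabelled, again with one hydrogen, and this nitrogen carries a formyl group: the carbon C4, with its one hydrogen, doubly bonded to the oxygen O12. So we are looking at a hydrazine with an acetyl group on one nitrogen and a formyl group on the other, an open chain with two carbonyl groups and no ring.

The chain ends up as `C[C:10](=O)[O:12][CH:4]1N[NH:9]1`. Two bonds form and one breaks. N9-C4 forms. The product thereby holds a ring of three atoms, two nitrogens and one carbon, where the starting chain had none. C10-O12 forms, which hangs the acetyl group on what was the formyl oxygen. N9-C10 breaks, and the amide link of the acetyl group is gone. C4-O12 drops to a single bond. We note what is new at the end: an acetate ester whose oxygen sits on a ring carbon, and a ring of two nitrogens and that carbon. The acetyl group has moved from nitrogen to oxygen. At the saddle point the reacting atoms N9, C10, O12 and C4 form a ring of four. Every hydrogen stays on the atom where it began: three on the methyl group, one on C4, one on each nitrogen.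

Now the right-hand molecule. The carbon C2 stands in its middle with three neighbours. One is an imine nitrogen, unlabelled, doubly bonded to C2 and carrying one hydrogen. One is the methyl carbon C13, and H13 is one of its three hydrogens. The third is the nitrogen N3. N3 is doubly bonded to the carbon C7, which carries one hydrogen and is joined to a carbon with a methyl group and a hydroxyl group. We have two carbon-nitrogen double bonds linked through C2 and N3, and an alcohol at the other end of the chain.

It ends up as `[H]/N=[C:2](\[NH+:3]=[CH:7]\[C@H](C)O)[CH2-:13]`. One bond forms and one breaks. C13-H13 breaks and N3-H13 forms: the hydrogen leaves the methyl carbon and lands on the nitrogen on the other side of C2. As drawn, N3 now bears a positive formal charge, and C13, left with two hydrogens, a negative one. The carbon, nitrogen and oxygen atoms are joined to one another exactly as at the start, and there is no ring in either drawing.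

We step back and compare the drawings. Both starting molecules are open chains of carbon and nitrogen with double bonds to nitrogen or oxygen, and both carry a methyl group next to such a double bond. They part in what moves. The first reaction rebuilds the skeleton, closes a ring and hands an acyl group from nitrogen to oxygen, and its product is drawn without formal charges. The second reaction leaves the skeleton alone, moves one hydrogen and ends with two formal charges. When we sort the atoms whose bonds we have marked, in the second reaction a hydrogen is among the atoms whose bonds form or break, in the first reaction none is; both start from one molecule and end as one.

All barriers here stand at ωB97M-V/def2-TZVP on geometries from B3LYP-D3(BJ)/def2-SVP in the gas phase; each barrier is counted from the minimum at the reactant end of the path. Zero-point and thermal terms come from a frequency calculation at B3LYP-D3(BJ)/def2-SVP, at 298.15 K. The barrier of the first reaction, kind by kind, in kcal/mol: 71.4 (electronic energy), 69.9 (with zero-point energy), 69.2 (enthalpy), 71.1 (free energy, harmonic, 1 atm), 70.8 (free energy, low modes after Grimme, 1 M). From electronic energy to free energy, the second reaction's barrier in kcal/mol reads 72.5 (electronic energy), 68.9 (zero-point energy added), 68.5 (enthalpy), 69.4 (free energy, harmonic, 1 atm), 69.3 (free energy, low modes after Grimme, 1 M). From 1 atm to 1 M neither free-energy barrier moves: in each reaction one species becomes one saddle point. The low modes' treatment after Grimme moves the first reaction's barrier by -0.3 and the second's by -0.1 kcal/mol in the last step, apart from the standard state.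

With a hydrogen travelling on the right of the board and an acetyl group on the left, adding zero-point energy moves the second reaction's barrier by -3.6 and the first reaction's by -1.5 kcal/mol: the second reaction's step is the lower by 2.1 kcal/mol. Counting bonds to hydrogen off the drawings gives six for the left-hand chain and ten for the right-hand chain, and in the calculation the first reaction has six modes above 2,500 cm-1 in the reactant and six at the saddle point; the second has ten and nine; in both the first count equals the number of bonds to hydrogen atoms. On the right of the board C13-H13 breaks, and the modes above 2,500 cm-1 move the first reaction's barrier by 0.0 and the second's by -4.2 kcal/mol: the second reaction's part is the lower by 4.2 kcal/mol; all other modes together move the first's by -1.5 and the second's by +0.6 kcal/mol. For the hydrogen shift and the acyl shift side by side, the zero-point step is the lower where a hydrogen is among the atoms whose bonds form or break, as in 79 of 100 pairs of this kind. The modes above 2,500 cm-1 are the stretches of the bonds to hydrogen; in the second reaction the hydrogen whose bond breaks has no such stretch at the saddle point, and that stretch's zero-point energy comes off the barrier. Next to other rearrangements in which only carbon, nitrogen and oxygen trade partners, the first reaction's zero-point step, -1.5 kcal/mol, lies between the first and the last tenth of the 2,894 reactions from one molecule with no hydrogen among the atoms whose bonds form or break, whose changing bonds close a ring of four: median -1.9, first and last tenth -3.3 and -0.8 kcal/mol. Turning to the move of a hydrogen from a methyl carbon to an imine nitrogen, -3.6 kcal/mol is the second reaction's zero-point step; the 624 reactions from one molecule, where a hydrogen goes from carbon to nitrogen, have a median of -3.9, with the first tenth at -4.9 and the last at -3.1 kcal/mol: it lies between the two tenths. Acyl shift and hydrogen shift once again side by side: in electronic energy the second reaction's barrier is the higher by 1.1 kcal/mol; in free energy (low modes after Grimme, 1 M) the first reaction's is, by 1.5 kcal/mol: the order has turned round.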